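Let us start with the azide on the board, `COC(=O)[N:8]=[N+:3]=[N-:6]`. N8 bears the ester group, N3 stands in the middle of the chain of three nitrogens, and N6 stands at its end. Its partner in the first member is `C=CC`, and in the second it is `C=CC(=O)OC`. We write out the first member in full, with labels on the reacting atoms: `COC(=O)[N:8]=[N+:3]=[N-:6].C[CH:2]=[CH2:9]>>COC(=O)[N:8]1[N:3]=[N:6][C@H:2](C)[CH2:9]1`. N8-C9 forms and N6-C2 forms, and five atoms close into a ring. C9 is the methylene end of the alkene in both members. C2 carries the group that we vary: a methyl group in one member, a methoxycarbonyl group in the other. C2 gains a bond in the reaction. The one change therefore sits directly on a reacting atom.

Before any energy goes up, what would one say from the structures alone? The forecaster reasoned that the ester group on N8 would draw electron density out of the three nitrogens and lower the azide's empty orbital. Such an azide should pair best with the filled orbital of the alkene. With the methyl group on C2, the alkene should donate, and the forecaster judged that azide, alkene and bond pattern would all match, though it was probably mistaken about the bond pattern, since this pairing tends to send N6, the azide's electrophilic end, to C9. With the methoxycarbonyl group on C2, that pairing should be weaker, and the forecaster mistakenly held that the other pairing would send N6 to C9 and not to C2, when in fact it sends N8, the azide's nucleophilic end, to C9. The forecaster concluded that the methyl member would have the lower barrier, and it guessed a figure for the gap.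

The setting, unless another is named: electronic energy, ωB97M-V/def2-TZVP//B3LYP-D3(BJ)/def2-SVP, the gas phase, with a barrier measured from the separated molecules. The blind forecast that the methyl member would have the lower barrier does not hold: the barrier in electronic energy above the separated molecules at ωB97M-V/def2-TZVP//B3LYP-D3(BJ)/def2-SVP in the gas phase for the methoxycarbonyl member, 17.8 kcal/mol, is lower than that for the methyl member, 21.1 kcal/mol. On the gap itself, the blind forecast of 3.0 kcal/mol for the gap by which the methyl member would lie below the other, both barriers taken in electronic energy above the separated molecules at ωB97M-V/def2-TZVP//B3LYP-D3(BJ)/def2-SVP in the gas phase, came out 6.3 kcal/mol too large. Going from the methyl group on C2 to the methoxycarbonyl group, the barrier in electronic energy above the separated molecules at ωB97M-V/def2-TZVP//B3LYP-D3(BJ)/def2-SVP in the gas phase of the methoxycarbonyl member lies 3.3 kcal/mol below that of the methyl member.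

Now we draw the two transition states side by side, and we need one convention for them: the bond orders are of Wiberg's kind, in the IAO basis and the charges are IAO charges, at B3LYP-D3(BJ)/def2-SVP. The transition state is early in both members. The varied group stands on C2. We therefore look at N6-C2 now, the new bond at that carbon. The share of its change in bond order that N6-C2 has made at the transition state of the methyl member, 36%, and that at the transition state of the methoxycarbonyl member, 32%, are about the same. At the other end of the alkene we come to the partner bond, where the share of its change in bond order that N8-C9 has made at the transition state of the methyl member, 32%, is smaller than that at the transition state of the methoxycarbonyl member, 38%.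

What charge sits on the carbon with the varied group? The charge on C2 at the transition state of the methyl member, -0.12 e, is more positive than that at the transition state of the methoxycarbonyl member, -0.22 e. Across the alkene, at the methylene end, the charge on C9 at the transition state of the methoxycarbonyl member, -0.19 e, is more positive than that at the transition state of the methyl member, -0.22 e. We turn to the nitrogens. At the end of the chain, the charge on N6 at the transition state of the methyl member, -0.13 e, is more negative than that at the transition state of the methoxycarbonyl member, -0.10 e. The nitrogen with the ester group has -0.22 e on N8 at the transition state of the methyl member, and beside it we write -0.20 e on N8 at the transition state of the methoxycarbonyl member.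

Where does the step end once the ring has closed? The reaction energy in electronic energy between the separate, relaxed molecules of the two sides at ωB97M-V/def2-TZVP//B3LYP-D3(BJ)/def2-SVP in the gas phase for the methoxycarbonyl member, -28.3 kcal/mol, is higher than that for the methyl member, -32.2 kcal/mol. We close with a second pair of barriers: the barrier in electronic energy above the separated molecules at B3LYP-D3(BJ)/def2-SVP in the gas phase for the methyl member, 13.9 kcal/mol, is higher than that for the methoxycarbonyl member, 11.0 kcal/mol.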